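On seeing the reaction `C1CC1[N+:2](=[CH2:8])[O-:6].O=C/[CH:3]=[CH:4]/C(F)(F)F>>O=C[C@@H:3]1[O:6][N:2](C2CC2)[CH2:8][C@H:4]1C(F)(F)F`, the forecaster thought of C8 as unencumbered and mistook it for the electron-rich end of the dipole, which in a nitrone is the oxygen. As drawn, from left to right, this step is a 1,3-dipolar cycloaddition of a nitrone to an alkene. Partner A is `[CH2:8]=[N+:2]([O-:6])C1CC1`, which bears N2, O6 and C8, and partner B is `O=C/[CH:3]=[CH:4]/C(F)(F)F`, which bears C3 and C4. In partner A, N2 carries the cyclopropyl group and stands between C8 and O6. In partner B, C3 carries the formyl group and C4 carries the trifluoromethyl group. Two bonds form, C8-C4 and O6-C3, and they close a five-membered ring. C8-N2 and C4-C3 each drop to a single bond.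

From its mistaken view of the dipole, the forecaster reasoned that the carbon end of partner A would be a good nucleophile. The forecaster judged the alkene of partner B a good electrophile, with the aldehyde group on C3 and the trifluoromethyl group on C4 both pulling electron density away. The forecaster inferred that C4 would be the natural site of attack, since it stood beta to the aldehyde group. The forecaster concluded that C8-C4 would be the more advanced bond and that O6-C3 would lag. It reasoned that the trifluoromethyl group on C4 would add some cost to the carbon-carbon contact and that this cost would keep the contact from becoming extremely short. From these considerations one would expect a carbon-oxygen separation clearly longer than the carbon-carbon one. The forecaster reasoned that so electron-poor an alkene and so reactive a nitrone should make the climb from the pre-reactive complex an easy one. The forecaster concluded that this climb and two partial bonds still distant from their final values would place the transition state in the central region, neither reactant-like nor product-like.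

Now the computed path. The path runs in one stage. The transition state is exo with respect to the formyl group, whose carbonyl is turned s-cis to the reacting C4-C3 double bond, and it has its reacting atoms in a ring of five atoms. That saddle point carries a single imaginary frequency of 421i cm-1. Its geometry opens with the carbon-carbon contact, C8-C4 measuring 1.99 Å at the transition state. The forecast of 2.18 Å for C8-C4 came out 0.19 Å too long. The other forming bond shows O6-C3 measuring 2.35 Å. The forecast of 2.42 Å for O6-C3 came out 0.07 Å too long, which counts as a hit. The finished ring of the product has C8-C4 measuring 1.55 Å at the product end of the path and O6-C3 measuring 1.44 Å.

How far have the bonds come at the saddle point? The charges are IAO charges and the bond orders are of Wiberg's kind, in the IAO basis, at B3LYP-D3(BJ)/def2-SVP. The two forming bonds appear as C8-C4 with a bond order of 0.49 at the transition state and O6-C3 with a bond order of 0.25. The bonds of the partners themselves stand as C8-N2 with a bond order of 1.29, C4-C3 with a bond order of 1.40 and N2-O6 with a bond order of 1.30. Counted as progress, C8-C4 has made 49% of its change in bond order, and O6-C3 has made 24% of its change in bond order. The two forming bonds have made 37% of their change in bond order on average. The blind forecast that the transition state would be central does not hold: this is an early transition state. Comparing the two new bonds, at the transition state, C8-C4 is further along than O6-C3. The motion across the saddle point tells the same bonds apart: C8-C4 makes up 95% of the stretching of the two forming bonds in the imaginary mode, and O6-C3 makes up 5% of the stretching of the two forming bonds in the imaginary mode.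

On the side of the charges, partner A has given up 0.16 e of charge at the transition state, and partner B has taken up 0.16 e of charge at the transition state. Atom by atom, O6 carries -0.51 e on O6 at the reactant end of the path, then -0.41 e on O6 at the transition state. The methylene end C8 carries -0.24 e on C8 at the reactant end of the path, then -0.18 e on C8 at the transition state.

Energies enter next, and unless the sentence names something else, read every energy as electronic energy at B3LYP-D3(BJ)/def2-TZVP on geometries from B3LYP-D3(BJ)/def2-SVP in the gas phase and every barrier as measured from the complex of the two partners. The frontier orbitals include the HOMO of partner A at -6.1 eV at B3LYP-D3(BJ)/def2-SVP and the LUMO of partner B at -2.8 eV at B3LYP-D3(BJ)/def2-SVP. Their counterparts are the HOMO of partner B at -7.7 eV at B3LYP-D3(BJ)/def2-SVP and the LUMO of partner A at -0.7 eV at B3LYP-D3(BJ)/def2-SVP. The gap from the HOMO of partner A to the LUMO of partner B at B3LYP-D3(BJ)/def2-SVP, 3.4 eV, is smaller than the gap from the HOMO of partner B to the LUMO of partner A at B3LYP-D3(BJ)/def2-SVP, 7.0 eV. Reaching the geometry of the transition state costs each partner energy: the electronic distortion energy of partner A at B3LYP-D3(BJ)/def2-SVP in the gas phase, 11.0 kcal/mol, and that of partner B, 12.0 kcal/mol, are about the same. Against that cost stands an electronic interaction energy of -26.1 kcal/mol between the two distorted partners at the transition state at B3LYP-D3(BJ)/def2-SVP in the gas phase. For the whole step the calculation has a reaction energy that comes to -10.6 kcal/mol in electronic energy between the minima at the two ends of the path at B3LYP-D3(BJ)/def2-TZVP//B3LYP-D3(BJ)/def2-SVP in the gas phase. The climb to the transition state comes out as a barrier of 12.3 kcal/mol in electronic energy above the complex of the two partners at B3LYP-D3(BJ)/def2-TZVP//B3LYP-D3(BJ)/def2-SVP in the gas phase. The blind forecast of 13.5 kcal/mol for the barrier in electronic energy above the complex of the two partners at B3LYP-D3(BJ)/def2-TZVP//B3LYP-D3(BJ)/def2-SVP in the gas phase came out 1.2 kcal/mol too high, which counts as a hit. On the same geometries the more reliable ωB97M-V/def2-TZVP gives this step a reaction energy of -21.5 kcal/mol.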